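`CO[C:7](=[O:9])[CH-:1][N+:5]#[C:2]c1cccc(C(F)(F)F)c1`

What are the two sides of this step, and which bonds between its labelled atoms are new, gone or redrawn?

An ester group sits on C1 through its carbonyl carbon C7, and a phenyl ring with a trifluoromethyl group meta to the point of attachment sits on C2, as the reaction shows: `CO[C:7](=[O:9])[CH-:1][N+:5]#[C:2]c1cccc(C(F)(F)F)c1>>CO[c:7]1[o:9][c:2](-c2cccc(C(F)(F)F)c2)[n:5][cH:1]1`.

The step drawn here, read from left to right, is a ring closure of a C-acyl nitrile ylide to an oxazole.

The reactant is an open-chain methyl ester. Its carbonyl carbon C7 holds the doubly bonded oxygen O9 and a methoxy group. C1, next to C7, bears one hydrogen and a formal negative charge. N5, bonded to C1, bears a formal positive charge and is joined to C2 by a triple bond. The phenyl ring is the one ring in this molecule.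

The product is a neutral molecule with two rings, the phenyl ring and a five-membered ring made up of C1, C7, O9, C2 and N5. In that ring, C7 carries the methoxy group and C2 carries the substituted phenyl ring.

One bond forms: C2-O9, between the carbonyl oxygen and the carbon at the far end of the triple bond. No bond between labelled atoms is gone. In a Kekulé drawing of the new ring, C1-C7 rises to a double bond, C2-N5 drops from a triple to a double bond, and C7-O9 drops to a single bond. Neither formal charge remains on the product side.

Electronic energies in the gas phase are used throughout; each reaction energy is taken between the reactant and the product, each at its lowest located minimum; the geometries come from B3LYP-D3(BJ)/def2-SVP and stay the same at both levels.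

This step's reaction energy reads -24.0 kcal/mol at B3LYP-D3(BJ)/def2-SVP and -21.3 kcal/mol at B3LYP-D3(BJ)/def2-TZVP: a shift of +2.7 kcal/mol.

Among the 54 steps counted for this class, the shift has a median of +2.3 kcal/mol, eight of ten from +1.6 kcal/mol to +3.0 kcal/mol; among those counted, this step lies inside that span.

For a further step in this class, its reaction energy at B3LYP-D3(BJ)/def2-SVP plus 2.3 kcal/mol stands for the one at B3LYP-D3(BJ)/def2-TZVP, allowing 0.7 kcal/mol, that span's farthest reach from its median; that margin is on the change of level alone.

This step by the rule: -24.0 kcal/mol plus 2.3 kcal/mol comes to -21.7 kcal/mol; at B3LYP-D3(BJ)/def2-TZVP the calculation gives -21.3 kcal/mol; the two values lie 0.4 kcal/mol apart, inside the margin; taken over unchanged, the value at B3LYP-D3(BJ)/def2-SVP would lie 2.7 kcal/mol from the one at B3LYP-D3(BJ)/def2-TZVP. On the same geometries the more reliable ωB97M-V/def2-TZVP gives this step a reaction energy of -30.5 kcal/mol.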